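What has to be made and broken to turn the reactant into the product of `C/[N:2]=[CH:7]/[O:9][C:4](=O)c1c(F)c(F)c(F)c(F)c1F>>C[N:2]([CH:7]=[O:9])[C:4](=O)c1c(F)c(F)c(F)c(F)c1F`? As drawn, from left to right, this step is a Mumm rearrangement. The bond N2-C4 has to be made and the bond O9-C4 has to be broken.

The reactant `C/[N:2]=[CH:7]/[O:9][C:4](=O)c1c(F)c(F)c(F)c(F)c1F` holds the reacting atoms N2, C7, O9 and C4 as a chain, in that order. N2 carries a methyl group and is joined to C7 by a double bond. C7 carries one hydrogen and a single bond to O9. O9 has two partners, C7 and C4. C4 is a carbonyl carbon: it bears a doubly bonded oxygen, which has no label and stands outside the bonds that change, and a pentafluorophenyl ring. That ring has six carbons and five fluorine atoms, one on each ring carbon except the one bound to C4. N2 and C4 stand at the two ends of the chain, with no bond between them in the reactant.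

Two further bonds change in the same step. C7-O9 rises to a double bond and C7-N2 drops to a single bond. The product `C[N:2]([CH:7]=[O:9])[C:4](=O)c1c(F)c(F)c(F)c(F)c1F` has a nitrogen with three single bonds: N2 now bears the methyl group, C7 and C4. C7 and O9 make up a formyl group on N2, and C4 is an acyl carbon on N2, with its carbonyl oxygen and pentafluorophenyl ring in place.

The geometries come from B3LYP-D3(BJ)/def2-SVP; the barriers, electronic energies in the gas phase, count from the reactant at its lowest located minimum. At B3LYP/def2-SVP this step's barrier is 20.8 kcal/mol, at B3LYP-D3(BJ)/def2-SVP 21.0 kcal/mol: a move by +0.2 kcal/mol. Among the 110 steps of its class computed alike the median move is -1.0 kcal/mol; between -2.0 kcal/mol and +0.3 kcal/mol lie eight of ten: this step lies inside that span. Add the class's median to a barrier at B3LYP/def2-SVP: in eight of ten or more of these steps the sum lay within 1.3 kcal/mol of the barrier at B3LYP-D3(BJ)/def2-SVP; on a next step of the class allow for as much. For this step too the sum came within the allowance: 19.8 kcal/mol, 1.2 kcal/mol from its barrier at B3LYP-D3(BJ)/def2-SVP; taken as it is, the barrier at B3LYP/def2-SVP misses that at B3LYP-D3(BJ)/def2-SVP by 0.2 kcal/mol; this step is one of the 110 steps counted.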